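Notes to self on one step, so I keep the numbers straight: `C[C:3]([C-:5](C#N)[N+:4](c1cccc(C#N)c1)=[CH2:8])=[O:6]>>C[C:3]1=[C:5](C#N)[N:4](c2cccc(C#N)c2)[CH2:8][O:6]1`.

Left side first. C5 bears the formal minus charge and carries a cyano group. C5 is bonded to N4 and to C3, the carbonyl carbon of an acetyl group, so C3 holds a methyl group and the oxygen O6. N4 bears the formal plus charge and carries an aryl ring with a second cyano group on it. C8 is a methylene end, doubly bonded to N4.

Right side next. C8-O6 is a new bond, and the product carries a five-membered ring. C5-C3 rises to a double bond. N4-C8 drops to a single bond, and C3-O6 drops to a single bond. Both formal charges are gone from the drawing.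

As drawn, from left to right, this step is a ring closure of an acyl azomethine ylide to a 4-oxazoline.

How high is the saddle point on the way to that ring? What happens to the figure when the kind of energy is swapped, then the level, then the medium?

Here the level is ωB97M-V/def2-TZVP//B3LYP-D3(BJ)/def2-SVP in the gas phase, energies are told in electronic energy and a barrier is measured from the reactant at its lowest located minimum, save where something else is named. On that convention, the closure has a 4.2 kcal/mol barrier in electronic energy above the reactant at its lowest located minimum at ωB97M-V/def2-TZVP//B3LYP-D3(BJ)/def2-SVP in the gas phase.

Now the kinds of energy, one at a time. Zero-point energy is the vibrational energy that a molecule keeps even at absolute zero. With that term included, the calculation has a 4.5 kcal/mol barrier in electronic energy with zero-point energy above the reactant at its lowest located minimum at ωB97M-V/def2-TZVP//B3LYP-D3(BJ)/def2-SVP in the gas phase. Enthalpy comes next, and the step shows a 4.0 kcal/mol barrier in enthalpy above the reactant at its lowest located minimum at ωB97M-V/def2-TZVP//B3LYP-D3(BJ)/def2-SVP in the gas phase. For free energy, the closure has a 5.6 kcal/mol barrier in free energy (harmonic, 1 atm) above the reactant at its lowest located minimum at ωB97M-V/def2-TZVP//B3LYP-D3(BJ)/def2-SVP in the gas phase. Treating the low modes after Grimme gives a 5.2 kcal/mol barrier in free energy (low modes after Grimme, 1 atm) above the reactant at its lowest located minimum at ωB97M-V/def2-TZVP//B3LYP-D3(BJ)/def2-SVP in the gas phase. The standard state is the last switch: the step shows a 5.6 kcal/mol barrier in free energy (harmonic, 1 M) above the reactant at its lowest located minimum at ωB97M-V/def2-TZVP//B3LYP-D3(BJ)/def2-SVP in the gas phase, and beside it stands a 5.2 kcal/mol barrier in free energy (low modes after Grimme, 1 M) above the reactant at its lowest located minimum at ωB97M-V/def2-TZVP//B3LYP-D3(BJ)/def2-SVP in the gas phase.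

Written as a shift, going from electronic energy to free energy (harmonic, 1 atm) at B3LYP-D3(BJ)/def2-SVP in the gas phase raises the barrier, counted from the reactant at its lowest located minimum, by 1.4 kcal/mol. For the low modes, going from electronic energy to free energy (low modes after Grimme, 1 atm) at B3LYP-D3(BJ)/def2-SVP in the gas phase moves the barrier, counted from the reactant at its lowest located minimum, by 1.0 kcal/mol: the two values count as about the same.

Next, keep the structures and swap the electronic method. Side by side, on the geometries optimised at B3LYP-D3(BJ)/def2-SVP, the saddle point's and those of the minima on both sides, the barrier in electronic energy above the reactant at its lowest located minimum in the gas phase comes to 5.4 kcal/mol at B3LYP-D3(BJ)/def2-SVP, 5.1 kcal/mol at ωB97X-D/6-311+G(d,p), 5.1 kcal/mol at ωB97X-D/def2-TZVP and 4.2 kcal/mol at ωB97M-V/def2-TZVP. Taking the first pairing, from B3LYP-D3(BJ)/def2-SVP to ωB97X-D/6-311+G(d,p)//B3LYP-D3(BJ)/def2-SVP the barrier, counted from the reactant at its lowest located minimum, moves by 0.3 kcal/mol: the two values count as about the same; both barriers are in electronic energy in the gas phase. For the second pairing, from B3LYP-D3(BJ)/def2-SVP to ωB97X-D/def2-TZVP//B3LYP-D3(BJ)/def2-SVP the barrier, counted from the reactant at its lowest located minimum, moves by 0.3 kcal/mol: the two values count as about the same; both barriers are in electronic energy in the gas phase.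

The surroundings come last. In the calculation, at B3LYP-D3(BJ)/def2-SVP, in electronic energy, a conductor-like polarizable continuum model of acetonitrile in place of the gas phase moves the barrier, counted from the reactant at its lowest located minimum, by 0.2 kcal/mol: the two values count as about the same. With the other model of that solvent, at B3LYP-D3(BJ)/def2-SVP, in electronic energy, the SMD (solvation model based on density) continuum model of acetonitrile in place of the gas phase moves the barrier, counted from the reactant at its lowest located minimum, by 0.4 kcal/mol: the two values count as about the same. Now the second solvent: at B3LYP-D3(BJ)/def2-SVP, in electronic energy, a conductor-like polarizable continuum model of toluene in place of the gas phase moves the barrier, counted from the reactant at its lowest located minimum, by 0.0 kcal/mol: the two values count as about the same. Again with the other model, at B3LYP-D3(BJ)/def2-SVP, in electronic energy, the SMD (solvation model based on density) continuum model of toluene in place of the gas phase moves the barrier, counted from the reactant at its lowest located minimum, by 0.4 kcal/mol: the two values count as about the same.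

Where does the step lead?

The step has a reaction energy of -10.6 kcal/mol in electronic energy between the minima at the two ends of the path at B3LYP-D3(BJ)/def2-SVP in the gas phase.

The closure has a reaction energy of -14.1 kcal/mol in electronic energy between the minima at the two ends of the path at ωB97M-V/def2-TZVP//B3LYP-D3(BJ)/def2-SVP in the gas phase.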